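`CC(=O)[N-:2][N+:6](C)=[CH2:1].Fc1ccc([C:3]#[CH:4])cc1`

Start with the groups on the reacting atoms: an acetyl group sits on N2, a methyl group on N6, and a para-fluorophenyl ring on C3, in this step as drawn: `CC(=O)[N-:2][N+:6](C)=[CH2:1].Fc1ccc([C:3]#[CH:4])cc1>>CC(=O)[N:2]1[N:6](C)[CH2:1][C:3](c2ccc(F)cc2)=[CH:4]1`.

As drawn, from left to right, this step is a 1,3-dipolar cycloaddition of an azomethine imine to an alkyne.

What is each molecule on the left? The azomethine imine is a chain of three atoms, C1, N6 and N2. You can see a double bond between C1 and N6, a positive formal charge on N6 and a negative formal charge on N2. C1 is a methylene end. The alkyne is the smaller partner in its reacting part: C3 and C4 share a triple bond, and C4 carries one hydrogen.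

And the right side? You have one molecule there, a five-membered ring whose atoms run N2, N6, C1, C3, C4 and back to N2. Neither nitrogen carries a formal charge in it.

Which bonds are new? C1-C3 forms, and it joins the methylene end to the alkyne carbon that bears the aryl ring. N2-C4 forms, and it joins the nitrogen that bears the acetyl group to the alkyne carbon that bears the hydrogen.

Which bonds are gone? You will find no pair of bonded atoms pulled apart in the drawing; the loss is in bond order. C1-N6 drops to a single bond. C3-C4, a triple bond in the alkyne, is a double bond in the ring.

A reaction energy is the difference between the separate, relaxed molecules of the two sides; all energies are electronic energies in the gas phase; the geometries come from B3LYP-D3(BJ)/def2-SVP and stay the same at both levels.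

This step's reaction energy reads -61.1 kcal/mol at M06-2X/def2-TZVP and -63.6 kcal/mol at ωB97M-V/def2-TZVP: the reaction energy shifts by -2.5 kcal/mol.

For this class (137 counted steps), the shift has its median at -3.2 kcal/mol; -4.0 kcal/mol to -2.5 kcal/mol holds eight of ten; this step, one of those counted, lies at the upper end of that span.

As to a further step of the class, take 3.2 kcal/mol off its reaction energy at M06-2X/def2-TZVP to estimate the one at ωB97M-V/def2-TZVP, give or take 0.8 kcal/mol, that span's farthest reach from its median; it is the shift's spread that the margin measures: how near either level comes to the true value is another matter.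

For this step the rule yields -61.1 kcal/mol less 3.2 kcal/mol, that is -64.3 kcal/mol; the value computed at ωB97M-V/def2-TZVP is -63.6 kcal/mol; 0.7 kcal/mol apart, inside the margin.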